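In `[CH2:1]=[CH:7][CH2:6][O:10][c:11]1cc[c:3](Cl)[cH:2][cH:9]1` the ether oxygen O10 sits on ring carbon C11 and carries an allyl chain, C6 to C7 to C1, with the double bond drawn at the outer end. The ring carbon next to C11, C9, bears a hydrogen, and the chlorine stands on C3, across the ring from the oxygen. To reach `[CH2:6]=[CH:7][CH2:1][C@H:9]1[CH:2]=[C:3](Cl)C=C[C:11]1=[O:10]`, C9-C1 forms and O10-C6 breaks. Within the allyl chain, C7-C1 drops to a single bond and C6-C7 rises to a double bond. On the ring side, C11-O10 rises to a double bond. The six reacting atoms O10, C6, C7, C1, C9 and C11 close a ring at the transition state, here in the boat shape, and C9 becomes a stereocentre.

The forecaster reasoned that the benzene ring gives up its special stabilisation on the way to the dienone, and it reasoned that this should push the barrier above that of an open-chain allyl vinyl ether. The new carbonyl bond was expected to repay part of that cost, so that the step should end slightly above its start. The chlorine was expected to leave both energies almost untouched. The forecaster thought that the boat should lie above the chair arrangement of the same six atoms.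

A convention is needed for the energies: unless something else is named, an energy here is an electronic energy at ωB97M-V/def2-TZVP on geometries from B3LYP-D3(BJ)/def2-SVP in the gas phase, and a barrier is counted from the reactant at its lowest located minimum. The calculation gives a barrier of 45.3 kcal/mol in electronic energy above the reactant at its lowest located minimum at ωB97M-V/def2-TZVP//B3LYP-D3(BJ)/def2-SVP in the gas phase. On the height of the saddle point, the blind forecast of 37.0 kcal/mol for the barrier in electronic energy above the reactant at its lowest located minimum at ωB97M-V/def2-TZVP//B3LYP-D3(BJ)/def2-SVP in the gas phase came out 8.3 kcal/mol too low. The calculation places the product side at a reaction energy of 9.8 kcal/mol in electronic energy between the separate, relaxed molecules of the two sides at ωB97M-V/def2-TZVP//B3LYP-D3(BJ)/def2-SVP in the gas phase, and the blind forecast of 2.0 kcal/mol for the reaction energy in electronic energy between the separate, relaxed molecules of the two sides at ωB97M-V/def2-TZVP//B3LYP-D3(BJ)/def2-SVP in the gas phase came out 7.8 kcal/mol too low.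

The same saddle point carries other numbers once the kind of energy is changed. According to the calculation, going from electronic energy to electronic energy with zero-point energy lowers the barrier by 1.9 kcal/mol. With thermal terms, going from electronic energy to enthalpy lowers the barrier by 2.0 kcal/mol. The calculation then yields a barrier of 44.1 kcal/mol in free energy (harmonic, 1 atm) above the reactant at its lowest located minimum at ωB97M-V/def2-TZVP//B3LYP-D3(BJ)/def2-SVP in the gas phase. With the low modes treated separately it gives a barrier of 43.8 kcal/mol in free energy (low modes after Grimme, 1 atm) above the reactant at its lowest located minimum at ωB97M-V/def2-TZVP//B3LYP-D3(BJ)/def2-SVP in the gas phase. The standard state of a free energy fixes the pressure or concentration to which every species is referred, for dissolved species customarily one mole per litre. With that reference the calculation gives a barrier of 43.8 kcal/mol in free energy (low modes after Grimme, 1 M) above the reactant at its lowest located minimum at ωB97M-V/def2-TZVP//B3LYP-D3(BJ)/def2-SVP in the gas phase.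

The starting point of the count can also be moved. Counted from where the path itself ends on the ether side, the calculation gives a barrier of 44.7 kcal/mol in electronic energy above the minimum at the reactant end of the path at ωB97M-V/def2-TZVP//B3LYP-D3(BJ)/def2-SVP in the gas phase.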